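`COc1ccc([CH:1]=[N+:3]=[N-:9])cc1.Cl[C:4]#[CH:7]>>COc1ccc([C@H:1]2[N:3]=[N:9][CH:7]=[C:4]2Cl)cc1`

`COc1ccc([CH:1]=[N+:3]=[N-:9])cc1.C[C:4]#[CH:7]>>COc1ccc([C@H:1]2[N:3]=[N:9][CH:7]=[C:4]2C)cc1`

Each of the two reactions drawn here, read from left to right, is a 1,3-dipolar cycloaddition of a diazo compound to an alkyne.

One thing changes between the two structures: the chloro member has a chlorine atom on C4 of the alkyne, and the methyl member has a methyl group there. Everything else in the drawings is shared. The diazo compound in both is para-methoxyphenyl diazomethane. Its C1 is the diazo carbon, carrying one hydrogen and the aryl ring; N3 is the central nitrogen with the formal plus charge, and N9 is the end nitrogen with the formal minus charge. The alkyne is chloroacetylene in the chloro member and propyne in the methyl member, and its other carbon, C7, carries a hydrogen. Two bonds form in each reaction: C1-C4 and N9-C7. As drawn, no bond breaks. C1-N3 drops to a single bond, and C4-C7 drops to a double bond. The changed group sits directly on C4, an atom that gains a new bond. Each product is a ring of five atoms, C1, N3, N9, C7 and C4, with double bonds between N3 and N9 and between C7 and C4. C1 keeps its hydrogen and aryl ring, and the chlorine or methyl group stays on C4, next to C1 in the ring.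

The numbers compared are electronic energies in the gas phase; both levels are asked on one set of geometries, optimised at B3LYP-D3(BJ)/def2-SVP; either member's barrier starts from the separated molecules; a gap is called only where it is larger than 1.0 kcal/mol.

For the chloro member the barrier at B3LYP-D3(BJ)/def2-SVP is 10.9 kcal/mol, for the methyl member it is 13.9 kcal/mol, a gap of 3.0 kcal/mol with the chloro member as the lower.

At B3LYP-D3(BJ)/def2-TZVP the calculation gives 13.1 kcal/mol for the chloro member and 16.1 kcal/mol for the methyl member; between the two lies a gap of 3.0 kcal/mol, the chloro member being the lower.

The chloro member's barrier moves by +2.2 kcal/mol from B3LYP-D3(BJ)/def2-SVP to B3LYP-D3(BJ)/def2-TZVP, the methyl member's by +2.2 kcal/mol; the gap, the methyl member's barrier less the chloro member's, stays at +3.0 kcal/mol: no move, to the tenth.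

For the 327 pairs counted in this class, which 313 reactions make up, a barrier's move has a median size of 2.4 kcal/mol, a gap's move one of 0.4 kcal/mol, and eight of ten gaps move by no more than 1.0 kcal/mol; 226 of the pairs have a gap that is called at B3LYP-D3(BJ)/def2-SVP: at B3LYP-D3(BJ)/def2-TZVP the order is kept in 201 of these, turned round in 1 and too close to call in 24; this pair is among those counted.

Turning to a further pair of the class, the gap at B3LYP-D3(BJ)/def2-SVP carries over to B3LYP-D3(BJ)/def2-TZVP as it is, within 1.0 kcal/mol in eight cases of ten; against a gap's 0.4 kcal/mol, a barrier's own median move is 2.4 kcal/mol: twice as much or more; what is counted is how the change of level carries through a pair, not the error of either level.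

The gap of this pair moves by 0.0 kcal/mol, which lies within the 1.0 kcal/mol of eight in ten; and the order stands: the lower barrier is the chloro member's at B3LYP-D3(BJ)/def2-SVP and at B3LYP-D3(BJ)/def2-TZVP.

How often such an estimate holds was counted on some computed cases of the class; for further cases it may hold less often.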